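Five atoms form the ring in which the bonds change at the saddle point of `COC(=O)[C:9](C)=[N+:5]=[N-:7].C[C:6](C)=[S:4]>>COC(=O)[C@@:9]1(C)[N:5]=[N:7][C:6](C)(C)[S:4]1`: C9, N5, N7, C6 and S4. The step drawn here, read from left to right, is a 1,3-dipolar cycloaddition of a diazo compound to a thiocarbonyl group.

C9 carries the ester group and a methyl group and is bonded to N5, which is bonded to the terminal N7. N5 bears the formal positive charge and N7 the formal negative charge. C6 carries two methyl groups and is double-bonded to S4. In the drawn product, C9-S4 and N7-C6 are new bonds, C9-N5 drops to a single bond and S4-C6 drops to a single bond.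

The saddle point and the minima on both sides were optimised at B3LYP-D3(BJ)/def2-SVP in the gas phase, and each other level named below is a single point on those structures. How high is the barrier at the level of the geometry? How far does that number differ at each of the other levels?

Unless something else is named, an energy here is an electronic energy at B3LYP-D3(BJ)/def2-SVP in the gas phase, and a barrier is counted from the separated molecules. Taking a change of basis set alone to begin with, in electronic energy in the gas phase, the change from B3LYP-D3(BJ)/def2-SVP to B3LYP-D3(BJ)/6-31G(d)//B3LYP-D3(BJ)/def2-SVP moves the barrier, counted from the separated molecules, by 0.4 kcal/mol, which counts as about the same. A change of functional on the original basis set comes next: in electronic energy in the gas phase, the change from B3LYP-D3(BJ)/def2-SVP to PBE0-D3(BJ)/def2-SVP//B3LYP-D3(BJ)/def2-SVP moves the barrier, counted from the separated molecules, by 0.9 kcal/mol, which counts as about the same. Two of the remaining levels share one basis set. For the first of this pair, in electronic energy in the gas phase, the change from B3LYP-D3(BJ)/def2-SVP to M06-2X/6-311+G(d,p)//B3LYP-D3(BJ)/def2-SVP raises the barrier, counted from the separated molecules, by 3.1 kcal/mol. For the second, in electronic energy in the gas phase, the change from B3LYP-D3(BJ)/def2-SVP to ωB97X-D/6-311+G(d,p)//B3LYP-D3(BJ)/def2-SVP raises the barrier, counted from the separated molecules, by 6.0 kcal/mol. The final level has a basis set of its own, and in electronic energy in the gas phase, the change from B3LYP-D3(BJ)/def2-SVP to ωB97M-V/def2-TZVP//B3LYP-D3(BJ)/def2-SVP raises the barrier, counted from the separated molecules, by 4.2 kcal/mol.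

The barriers themselves come next, and the reference is a 3.0 kcal/mol barrier in electronic energy above the separated molecules at B3LYP-D3(BJ)/def2-SVP in the gas phase. The change of basis set yields a 3.4 kcal/mol barrier in electronic energy above the separated molecules at B3LYP-D3(BJ)/6-31G(d)//B3LYP-D3(BJ)/def2-SVP in the gas phase. The change of functional yields a 2.1 kcal/mol barrier in electronic energy above the separated molecules at PBE0-D3(BJ)/def2-SVP//B3LYP-D3(BJ)/def2-SVP in the gas phase. The pair sharing a basis set has a 6.1 kcal/mol barrier in electronic energy above the separated molecules at M06-2X/6-311+G(d,p)//B3LYP-D3(BJ)/def2-SVP in the gas phase and a 9.0 kcal/mol barrier in electronic energy above the separated molecules at ωB97X-D/6-311+G(d,p)//B3LYP-D3(BJ)/def2-SVP in the gas phase. The final level has a 7.2 kcal/mol barrier in electronic energy above the separated molecules at ωB97M-V/def2-TZVP//B3LYP-D3(BJ)/def2-SVP in the gas phase.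

What of the two ends of the step, `COC(=O)C(C)=[N+]=[N-]` with `CC(C)=S` on one side and `COC(=O)[C@@]1(C)N=NC(C)(C)S1` on the other? The computed reference is a reaction energy of -24.6 kcal/mol in electronic energy between the separate, relaxed molecules of the two sides at B3LYP-D3(BJ)/def2-SVP in the gas phase. In the same order of levels, the change of basis set yields a reaction energy of -25.9 kcal/mol in electronic energy between the separate, relaxed molecules of the two sides at B3LYP-D3(BJ)/6-31G(d)//B3LYP-D3(BJ)/def2-SVP in the gas phase, and the change of functional yields a reaction energy of -31.3 kcal/mol in electronic energy between the separate, relaxed molecules of the two sides at PBE0-D3(BJ)/def2-SVP//B3LYP-D3(BJ)/def2-SVP in the gas phase. The pair sharing a basis set has a reaction energy of -29.3 kcal/mol in electronic energy between the separate, relaxed molecules of the two sides at M06-2X/6-311+G(d,p)//B3LYP-D3(BJ)/def2-SVP in the gas phase and a reaction energy of -27.4 kcal/mol in electronic energy between the separate, relaxed molecules of the two sides at ωB97X-D/6-311+G(d,p)//B3LYP-D3(BJ)/def2-SVP in the gas phase. The final level has a reaction energy of -30.3 kcal/mol in electronic energy between the separate, relaxed molecules of the two sides at ωB97M-V/def2-TZVP//B3LYP-D3(BJ)/def2-SVP in the gas phase.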